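I read the bonds off the drawing: `FC(F)(F)[C+]([CH:8]=[CH2:9])/[CH:2]=[CH:6]/C(F)(F)F>>FC(F)(F)C1=[CH:2][C@H:6](C(F)(F)F)[CH2:9][CH+:8]1`. One bond has to form, C9-C6. The drawing marks no bond that breaks outright. C9-C8 drops to a single bond. C2-C6 drops to a single bond as well. The step drawn here, read from left to right, is a 4 pi electrocyclic ring closure of a pentadienyl cation.

Next I look at what sits on the reacting atoms. C9 is a methylene end with two hydrogens. C6 carries one hydrogen and a trifluoromethyl group. The central carbon of the chain carries the formal positive charge and a second trifluoromethyl group, and it is bonded to both C8 and C2. In the product as drawn, that carbon has a double bond to C2, and the formal positive charge stands on C8. The product is drawn with a five-membered ring.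

That leaves me with questions. How close are C9 and C6 at the saddle point? What charge do these two carbons carry, with the formal positive charge drawn elsewhere? Where does the saddle point lie between the two ends? How high is it, and where does the step finish?

I take the distance now. The calculation has a C9-C6 distance of 2.29 Å at the transition state. The closed ring has a C9-C6 distance of 1.54 Å at the product end of the path.

I need a measure of bonding, and by bond order is meant the Wiberg bond order in the IAO basis, by charge the IAO charge, at B3LYP-D3(BJ)/def2-SVP. How far has the new bond come? It stands at a bond order of 0.34 for C9-C6 at the transition state, and C9-C6 has made 27% of its change in bond order. What about the two drawn double bonds? The optimised structure has a bond order of 1.45 for C9-C8 and a bond order of 1.46 for C2-C6.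

Now the charges. On the methylene end, the reactant has a charge of -0.08 e on C9 at the reactant end of the path and the saddle point has a charge of -0.12 e on C9 at the transition state. At the other end of the forming bond, the reactant has a charge of -0.03 e on C6 at the reactant end of the path and the saddle point has a charge of -0.07 e on C6 at the transition state.

How does the whole change run along the path? Along the path the bonds change in one stage. And the position of the saddle point? The saddle point is early.

I turn to the energy. Unless something else is named, an energy here is an electronic energy at PBE0-D3(BJ)/def2-TZVP on geometries from B3LYP-D3(BJ)/def2-SVP in the gas phase, and a barrier is counted from the minimum at the reactant end of the path. How high is the climb? The step has a barrier of 2.5 kcal/mol in electronic energy above the minimum at the reactant end of the path at PBE0-D3(BJ)/def2-TZVP//B3LYP-D3(BJ)/def2-SVP in the gas phase. Where does it finish? The step carries a -30.0 kcal/mol reaction energy in electronic energy between the minima at the two ends of the path at PBE0-D3(BJ)/def2-TZVP//B3LYP-D3(BJ)/def2-SVP in the gas phase.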